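`C[N-:4][N+:8]#[C:3]C(F)(F)F.C[C:1]#[C:2]Br`

The question is how high the barrier of this reaction stands and what margin belongs to it for a further reaction of its class. As drawn, with a methyl group on N4, a trifluoromethyl group on C3, a methyl group on C1 and a bromine atom on C2, the reaction is `C[N-:4][N+:8]#[C:3]C(F)(F)F.C[C:1]#[C:2]Br>>C[n:4]1[n:8][c:3](C(F)(F)F)[c:2](Br)[c:1]1C`. As drawn, from left to right, this step is a 1,3-dipolar cycloaddition of a nitrile imine to an alkyne.

One molecule, `C[N-:4][N+:8]#[C:3]C(F)(F)F`, is an open chain with three reacting atoms: N4, N8 and C3. N4 carries the methyl group and the formal negative charge. N8 stands between the other two, carries the formal positive charge and has no group of its own; a single bond joins it to N4 and a triple bond joins it to C3. C3 carries the trifluoromethyl group, and its three fluorine atoms stand on a carbon outside the reacting atoms.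

The other molecule, `C[C:1]#[C:2]Br`, brings two reacting atoms, C1 and C2, joined by a triple bond. The two ends of that triple bond bear different groups, methyl on C1 and bromine on C2, and the drawing fixes which end meets which atom of the chain. None of the five reacting atoms bears a hydrogen.

Two bonds form: C3-C2 joins the trifluoromethyl-bearing carbon to the bromine-bearing carbon, and N4-C1 joins the methyl-bearing nitrogen to the methyl-bearing carbon. C3-N8 and C2-C1, both drawn as triple bonds in the reactants, are ring bonds in the product. At the saddle point the reacting atoms form a ring of five atoms.

The product, `C[c:1]1[c:2](Br)[c:3](C(F)(F)F)[n:8][n:4]1C`, is a neutral five-membered ring of N4, N8, C3, C2 and C1, and each of its carbons and N4 keeps the group it brought.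

In this class two molecules meet at the saddle point; level, geometries and harmonic frequencies: B3LYP-D3(BJ)/def2-SVP; ideal gases, 298.15 K, 1 atm each; barriers count from the separated molecules. Added here are the changes in zero-point energy and thermal enthalpy and the entropy term, which is minus the temperature times the change in entropy. This reaction's barrier: 6.4 kcal/mol in electronic energy, 19.6 kcal/mol in free energy; the correction is +13.2 kcal/mol. By itself the entropy term is +12.8 kcal/mol: two molecules that moved freely are one unit at the saddle point, and that motion is now vibration. 108 reactions counted for the class: a median correction of +12.3 kcal/mol, four in five between +11.3 kcal/mol and +13.9 kcal/mol; here it lies inside that range. For a further reaction of the class: its electronic barrier plus 12.3 kcal/mol, margin 1.6 kcal/mol: enough in at least four of five counted reactions. Here: 6.4 kcal/mol plus 12.3 kcal/mol makes 18.7 kcal/mol, against 19.6 kcal/mol computed: 0.9 kcal/mol apart, inside the margin.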